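Question: how high is the barrier of this sulfur-nitrogen elimination, how long are its two breaking bonds at the transition state, and where on the path does that state stand?

The forecaster could see the structures, the bonds that change, the level and the medium, and it could see no number of the calculation. The drawn step is `CC[S@@:9]([CH2:2][CH3:7])=[N:6]S(=O)(=O)c1cccnc1>>[CH2:7]=[CH2:2].CC[S:9][NH:6]S(=O)(=O)c1cccnc1`. As drawn, from left to right, this step is a syn elimination of a sulfilimine over five centres, the nitrogen taking the beta hydrogen, giving an alkene and a sulfenamide.

Reading the labels comes next. S9 carries two ethyl groups and a double bond to N6, and N6 carries a sulfonyl group on a pyridine ring. In the ethyl group that reacts, C2 is the carbon on S9, and C7 is its neighbour, the carbon that carries H7. Three bonds are marked: H7-N6 forms, H7-C7 breaks and C2-S9 breaks. C7-C2 rises to a double bond, and S9-N6 drops to a single bond. On the right of the arrow, S9 keeps the second ethyl group and stays bonded to N6, which now carries the former H7.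

The forecaster reasoned that H7, C7, C2, S9 and N6 would be coupled in one cyclic arrangement. It reasoned that the sulfonyl group would pull electron density from N6 and that this would make N6 a weaker internal base. Proton abstraction should then be slower, and more of the burden should fall on the cleavage of C2-S9. That cleavage was expected to be helped by S9 relaxing to a divalent sulfenyl sulfur. The forecaster thought that the second ethyl group would mildly stabilise positive character at S9. It assumed that the unactivated alkene would bring no conjugative gain. It argued that the tightly organised ring would give scant entropic relief. The forecaster concluded from all this on a figure for the barrier. C2-S9 was expected to be stretched past its equilibrium length and to be not yet severed. H7-C7 was expected to be elongated toward breaking, with H7 already close to N6. The forecaster pictured both coordinates at about midway, and it concluded that the transition state would be central.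

Now the calculation, beginning with the energies. For these, energies are given in free energy (low modes after Grimme, 1 M) at PBE0-D3(BJ)/def2-TZVP//B3LYP-D3(BJ)/def2-SVP in the gas phase and a barrier is counted from the minimum at the reactant end of the path, unless something else is named. The balance of the step is a reaction energy that comes to 4.8 kcal/mol in free energy (low modes after Grimme, 1 M) between the minima at the two ends of the path at PBE0-D3(BJ)/def2-TZVP//B3LYP-D3(BJ)/def2-SVP in the gas phase.

How high is the climb? The calculation gives a 28.3 kcal/mol barrier in free energy (low modes after Grimme, 1 M) above the minimum at the reactant end of the path at PBE0-D3(BJ)/def2-TZVP//B3LYP-D3(BJ)/def2-SVP in the gas phase. The blind forecast of 27.0 kcal/mol for the barrier in free energy (low modes after Grimme, 1 M) above the minimum at the reactant end of the path at PBE0-D3(BJ)/def2-TZVP//B3LYP-D3(BJ)/def2-SVP in the gas phase proved 1.3 kcal/mol too low, which counts as a hit.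

The saddle point itself has a single imaginary frequency of 900i cm-1. Of the stretching of the three forming and breaking bonds in the imaginary mode, H7-N6 makes up 54%. Of the stretching of the three forming and breaking bonds in the imaginary mode, H7-C7 makes up 45%. Of the stretching of the three forming and breaking bonds in the imaginary mode, C2-S9 makes up 1%.

Next come the lengths. The optimised structure has H7-C7 at 1.10 Å at the reactant end of the path, and the saddle point has H7-C7 at 1.30 Å at the transition state. The forecast of 1.40 Å for H7-C7 proved 0.10 Å too long, which counts as a hit.

For the carbon-sulfur bond, the computed path has C2-S9 at 1.83 Å at the reactant end of the path and C2-S9 at 2.41 Å at the transition state. On this second length, the forecast of 2.35 Å for C2-S9 proved 0.06 Å too short, which counts as a hit.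

The bond that forms stands with H7-N6 at 1.41 Å, and the path ends with H7-N6 at 1.02 Å at the product end of the path. The torsion of the reacting atoms comes to an angle H7-C7-C2-S9 of -2° at the transition state.

How far have the bonds come? Here the bond orders are of Wiberg's kind, in the IAO basis and the charges are IAO charges, at B3LYP-D3(BJ)/def2-SVP. For the hydrogen in transit, the saddle point has a bond order of 0.37 for H7-N6 at the transition state and a bond order of 0.52 for H7-C7. The carbon framework shows a bond order of 0.43 for C2-S9 and a bond order of 1.38 for C7-C2. The bond order of H7-C7 at the transition state, 0.52, is larger than that of C2-S9, 0.43.

H7-N6 stands at 43% of its change in bond order at the transition state, and H7-C7 stands at 46% of its change in bond order. H7-C7 and H7-N6 are about equally far along at the transition state. C2-S9 stands at 54% of its change in bond order at the transition state. The three forming and breaking bonds have made 47% of their change in bond order on average, with a synchronicity of 0.93 at the transition state.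

Concerning the place of the saddle point on the path, the blind forecast that the transition state would be central holds: the saddle point is central.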